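`C/[N:8]=[CH:2]/[CH-:1][N+:3]#[C:6]c1ccccc1Cl`

A methyl group sits on N8 and an ortho-chlorophenyl group on C6 in the reaction as drawn, `C/[N:8]=[CH:2]/[CH-:1][N+:3]#[C:6]c1ccccc1Cl>>C[n:8]1[cH:2][cH:1][n:3][c:6]1-c1ccccc1Cl`. The step drawn here, read from left to right, is a ring closure of a C-imidoyl nitrile ylide to an imidazole. The reactant is an open chain of five heavy atoms. N8 carries the methyl group and is joined by a double bond to C2, which bears one hydrogen. C2 is joined by a single bond to C1, which bears one hydrogen and the formal negative charge. C1 is bonded to N3, which holds the formal positive charge and is joined by a triple bond to C6. The chlorine of the aryl group on C6 stands on the ring carbon next to the point of attachment. N8 and C6 are the two ends of the chain, and they are the reacting pair: C6-N8 forms. C2-N8 drops to a single bond. C1-C2 rises to a double bond. C6-N3 drops to a double bond. The new bond closes a five-membered ring, drawn with no formal charges, in which N8 bears the methyl group and C6 bears the aryl group. The class here is one where one molecule passes through the saddle point; the barriers stand above the reactant at its lowest located minimum, and B3LYP-D3(BJ)/def2-SVP supplied energies, geometries and harmonic frequencies, for an ideal gas at 298.15 K and 1 atm. A free energy of activation holds more than the electronic barrier: the changes in zero-point energy and thermal enthalpy, and the entropy change times minus the temperature. This step has an electronic barrier of 2.3 kcal/mol; in free energy it stands at 2.7 kcal/mol: a correction of +0.4 kcal/mol. The entropy term alone comes to +1.2 kcal/mol: a single molecule keeps its translation and nearly all its rotation on the way to the saddle point. Over 77 counted steps of the class: a median correction of +0.6 kcal/mol, +0.1 kcal/mol to +1.2 kcal/mol for four in five; this step's correction lies inside that range. With 0.6 kcal/mol added, the electronic barrier met the barrier in free energy within 0.6 kcal/mol in at least four of five counted steps; the same serves for a further step of the class. 2.3 kcal/mol plus 0.6 kcal/mol makes 2.9 kcal/mol; computed: 2.7 kcal/mol; the gap, 0.2 kcal/mol, lies inside the margin.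

How often such an estimate holds was counted on some computed cases of the class; for further cases it may hold less often.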